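Both paths start from the same two molecules, `C#[N+][CH2-]` and `C=CCOC`, and both end in a five-membered ring made of four carbons and one nitrogen, with a methoxymethyl group on one ring carbon. In the three-atom partner, `[CH:9]#[N+:1][CH2-:4]`, the chain runs from C9 through N1 to C4. In the alkene, `COC[CH:2]=[CH2:3]`, C2 bears the methoxymethyl group and C3 is the terminal methylene carbon. Each path joins the two ends of the chain to the two carbons of the alkene, and on each path C2-C3 drops to a single bond. In both products N1 is double-bonded to C9 and single-bonded to C4. The same atoms take part on both paths, so the fork lies in which end of the chain meets which carbon of the alkene.

On path 2, `[CH:9]#[N+:1][CH2-:4].COC[CH:2]=[CH2:3]>>COC[C@H:2]1[CH:9]=[N:1][CH2:4][CH2:3]1`, C9-C2 and C4-C3 form. The ring of `COC[C@H:2]1[CH:9]=[N:1][CH2:4][CH2:3]1` then runs from C2 to C9, on to N1 and C4, and back through C3, with the substituted carbon bonded directly to C9. On path 1, `[CH:9]#[N+:1][CH2-:4].COC[CH:2]=[CH2:3]>>COC[C@@H:2]1[CH2:4][N:1]=[CH:9][CH2:3]1`, C9-C3 and C4-C2 form. The ring of `COC[C@H:2]1[CH2:3][CH:9]=[N:1][CH2:4]1` runs from C2 to C4, on to N1 and C9, and back through C3, with the substituted carbon bonded directly to C4.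

Three questions stand open. How far have the two new bonds come at each transition state, and is either one out of step with its partner? How high is each barrier above the shared starting point? And do the two transition states differ in how charge lies on the reacting carbons?

The new bonds come first. By bond order is meant the Wiberg bond order in the IAO basis, by charge the IAO charge, at B3LYP-D3(BJ)/def2-SVP. On path 2, C9-C2 has made 24% of its change in bond order at the transition state of path 2, and C4-C3 has made 25% of its change in bond order. Is this pair balanced? At the transition state of path 2, C4-C3 and C9-C2 are about equally far along. The other pairing can be read the same way. On path 1, C9-C3 has made 26% of its change in bond order at the transition state of path 1, and C4-C2 has made 24% of its change in bond order. For this pair too, the calculation has a clear answer: at the transition state of path 1, C9-C3 and C4-C2 are about equally far along. Where do these saddle points lie along their paths? The transition state is early in both paths.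

Now the heights. The level is ωB97M-V/def2-TZVP//B3LYP-D3(BJ)/def2-SVP in the gas phase and the energies are given in electronic energy, unless something else is named; a barrier is counted from the separated molecules. For the two saddle points, the barrier in electronic energy above the separated molecules at ωB97M-V/def2-TZVP//B3LYP-D3(BJ)/def2-SVP in the gas phase on path 1, 7.3 kcal/mol, and that on path 2, 6.8 kcal/mol, are about the same. Expressed as a gap, the barrier in electronic energy above the separated molecules at ωB97M-V/def2-TZVP//B3LYP-D3(BJ)/def2-SVP in the gas phase of path 2 and that of path 1 lie 0.5 kcal/mol apart, which counts as about the same. On the choice between the two rings, path 2 and path 1 lie too close to name a winner.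

What of the charges at the two saddle points? The chain atoms come up for comparison in the calculation as well: the two paths are about the same in the charge on C9 and the charge on C4, all at the transition state. The alkene carbons remain, and their partners differ. On path 2, C3 meets C4 and C2 meets C9. On path 2 the optimised structure has a charge of -0.32 e on C3 at the transition state of path 2 and a charge of -0.15 e on C2. On path 1, C3 meets C9 and C2 meets C4. Path 1 has a charge of -0.28 e on C3 at the transition state of path 1 and a charge of -0.20 e on C2.

How do the two products stand relative to the starting molecules? In the calculation, the reaction energy in electronic energy between the separate, relaxed molecules of the two sides at ωB97M-V/def2-TZVP//B3LYP-D3(BJ)/def2-SVP in the gas phase on path 1, -78.2 kcal/mol, and that on path 2, -77.3 kcal/mol, are about the same. And what do the barriers look like with the method used for the geometries? The barrier in electronic energy above the separated molecules at B3LYP-D3(BJ)/def2-SVP in the gas phase on path 1, 4.0 kcal/mol, and that on path 2, 4.3 kcal/mol, are about the same.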